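`CC(C)[C@@:8](C)([CH3:2])[N+:5](C)(C)[O-:7]`

A: Start at C8. As drawn it carries four groups: an isopropyl group, a plain methyl group, the methyl carbon C2 and the nitrogen N5. N5 in turn bears two methyl groups of its own and the oxygen O7, with a formal plus on N5 and a formal minus on O7. The reaction as drawn is `CC(C)[C@@:8](C)([CH3:2])[N+:5](C)(C)[O-:7]>>CC(C)[C:8](C)=[CH2:2].C[N:5](C)[OH:7]`.

B: O7 bears no hydrogen on the left side and holds the former H2 on the right. C8 has three carbon neighbours that bear hydrogen. Which one gives up a hydrogen in this step?

A: C2. The named H2 stands on C2 on the left side and on O7 on the right side, so H2-C2 breaks and H2-O7 forms.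

B: And the nitrogen?

A: N5 is bonded to C8 on the left side, and on the right side that bond is gone: C8-N5 breaks. N5 keeps its two methyl groups and O7.

B: What becomes of C8 and C2?

A: C2-C8 rises to a double bond. C8 keeps the isopropyl group and the plain methyl group, and C2 ends as a methylene end.

B: How are the reacting atoms linked on the left side?

A: As one chain: O7 is bonded to N5, N5 to C8, C8 to C2, and C2 to H2. The oxygen that takes up H2 and the carbon that gives it up are joined through N5 and C8.

B: And the formal charges on the right side?

A: Both are gone: N5 and O7 are neutral as drawn. One molecule has become two, the hydrocarbon with the new double bond and the neutral fragment that holds N5, O7 and H2.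

B: How high is the barrier of this step?

A: Each number in a solvent rests on single points at the gas-phase geometries, in electronic energy at B3LYP-D3(BJ)/def2-SVP, and is set against the gas phase; the barrier is counted from the minimum at the reactant end of the path; up to 0.5 kcal/mol counts as about the same. The calculation gives the step a barrier of 12.7 kcal/mol in the gas phase.

B: Acetonitrile raises the barrier by 3.9 kcal/mol in the conductor-like model and raises it by 2.7 kcal/mol in SMD.

A: Toluene raises the barrier by 2.1 kcal/mol in the conductor-like model and raises it by 0.9 kcal/mol in SMD.

B: Of the two solvents in the conductor-like model, acetonitrile gives the higher barrier, by 1.8 kcal/mol.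

A: The charges are IAO charges. The named atoms are C2, H2, N5, O7 and C8 as drawn, and at them H2-O7 forms, H2-C2 breaks, C8-N5 breaks and C2-C8 rises to a double bond. Signs aside, the named atoms bear 0.29 e less charge at the transition state than at the reactant end of the path. In every 100 steps computed alike whose named atoms bear over 0.10 e less charge, signs aside, at the transition state, acetonitrile in the conductor-like model lowers the barrier in 31, raises it in 33 and leaves it about the same in 36: this step belongs to the 33 with the higher barrier; in SMD acetonitrile raises this step's barrier. B3LYP-D3(BJ)/def2-SVP puts this step's gas-phase barrier too low: on the same geometries ωB97M-V/def2-TZVP gives 22.6 kcal/mol.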